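`Cc1ccc(NC(=O)c2cc(N3C(=O)c4ccc(C(N)=O)cc4C3=O)ccc2[N:3]2[CH2:1][CH2:5][CH2:6][CH2:2][CH2:4]2)cc1`

The molecule is built around a central benzene ring. An amide links that ring through its carbonyl carbon to a second benzene ring, which carries a methyl group opposite the amide nitrogen. Next to the amide, N3 of a saturated six-membered piperidine ring joins the central ring directly. Opposite N3, the nitrogen of a five-membered imide ring joins the central ring as well, and that imide ring is fused to a further benzene ring bearing a primary amide.

`Cc1ccc(NC(=O)c2cc(N3C(=O)c4ccc(C(N)=O)cc4C3=O)ccc2[N:3]2[CH2:1][CH2:5][CH2:6][CH2:2][CH2:4]2)cc1`

The labelled chain C2-C4-N3-C1-C5-C6 runs around the piperidine ring, whose only substituted atom is N3. C1 and C4 are the ring carbons bonded to N3, and C6 lies opposite it. The step is a piperidine ring leaving its chair.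

Given only the drawing and the motion, the forecaster began from the ordinary six-membered ring, reasoning that with the sole substituent on N3, no carbon-bound group changes the strain. The amide beside the attachment point was taken to force the piperidine out of the aryl plane, limiting conjugation and leaving N3 fairly pyramidal, though somewhat flatter than in a simple amine; that was thought to ease the torsional cost around C1-N3-C4 and set the barrier a little below the carbocycle value. The forecaster pictured the amide hydrogen pointing at the lone pair on N3 in an internal hydrogen bond favouring the chair, and judged that distortion would weaken this contact, offsetting part of the easing and adding a little to the end state. Eclipsing along C5-C6 and C6-C2 at the crossing remained the main cost in this reading, with the aryl group's contact with the hydrogens on C1 and C4 adding a little. The distant imide and tolyl parts were set aside as spectators, and the forecaster committed to a barrier near the carbocycle value and a twist-boat well above the chair.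

Read each energy as a gas-phase electronic energy and each barrier as the height above the first minimum; a free energy is named as such. OrbMol v2 mimics ωB97M-V/def2-TZVPD; it is a neural network potential and no DFT calculation; only one starting conformer was followed. The two minima are a chair and a twist-boat. The calculated path carries a 9.8 kcal/mol barrier in electronic energy, paired with a barrier of 6.9 kcal/mol in electronic energy for the way back. The second minimum sits 2.9 kcal/mol above the first in electronic energy. The same step has a free energy barrier of 10.3 kcal/mol at 298 K, low modes after Grimme. In free energy the end lies at 3.1 kcal/mol against the start. The total pucker of the ring is 0.56 Å in the chair, 0.56 Å at the top and 0.77 Å in the twist-boat. The total of the bond angles around N3 goes from about 355° in the chair to 357° at the top and to about 355° in the twist-boat. At all three points N3 comes out flatter than the fairly pyramidal nitrogen the forecaster expected. The forecast of 10.2 kcal/mol for the barrier was 0.4 kcal/mol too high. The guess for end minus start, 5.5 kcal/mol, lay 2.6 kcal/mol too high. This is the first leg of a ring inversion; the way on to the other chair was not computed.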